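`C[Si](C)(C)[N:7]=[N+:2]=[N-:6].C/[CH:8]=[CH:4]/C=O`

Which bonds must be made and which lost among N7, N2, N6, C4 and C8 in `C[Si](C)(C)[N:7]=[N+:2]=[N-:6].C/[CH:8]=[CH:4]/C=O>>C[Si](C)(C)[N:7]1[N:2]=[N:6][C@@H:8](C)[C@@H:4]1C=O`?

As drawn, from left to right, this step is a 1,3-dipolar cycloaddition of an azide to an alkene.

Two bonds form, N7-C4 and N6-C8, and no atom leaves its partner. N7-N2 drops to a single bond, and C4-C8 drops to a single bond.

On the left stands the azide, a chain of three nitrogen atoms. N7 carries a silicon atom with three methyl groups and is double-bonded to N2, which is double-bonded to N6; N2 bears the formal positive charge and N6 the formal negative charge. Beside it stands an aldehyde with a carbon-carbon double bond, C4-C8, drawn trans: C4 holds the formyl group, C8 holds a methyl group, and each holds one hydrogen.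

On the right stands a single molecule, a five-membered ring of N7, N2, N6, C8 and C4 with a double bond between N2 and N6. It carries no formal charges. N7 is bonded to silicon, N2 and C4. C4 and C8 are stereocentres, each with a defined configuration in the drawing.

The geometries come from B3LYP-D3(BJ)/def2-SVP and stay the same at both levels; the energies are electronic, in the gas phase; reaction energies are differences between the separate, relaxed molecules of the two sides.

The reaction energy of this step is -8.6 kcal/mol at B3LYP/def2-SVP, -17.2 kcal/mol at B3LYP-D3(BJ)/def2-SVP, a shift of -8.6 kcal/mol.

In this class, with 636 steps counted, the same change of level shifts the reaction energy by -7.5 kcal/mol in the median, by -9.2 kcal/mol to -6.0 kcal/mol in eight of ten; this step is among those counted and lies inside that span.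

For a further step in this class, its reaction energy at B3LYP/def2-SVP less 7.5 kcal/mol stands for the one at B3LYP-D3(BJ)/def2-SVP; 1.7 kcal/mol is the margin (how far that span reaches from its median); that margin is on the change of level alone.

Worked on this step, -8.6 kcal/mol less 7.5 kcal/mol makes -16.1 kcal/mol, against -17.2 kcal/mol at B3LYP-D3(BJ)/def2-SVP, a gap of 1.1 kcal/mol, inside the margin.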